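The forecaster pictured `C(/c1c[c:3]([O-:1])nnc1-c1ccccc1)=C\C(OC)=O.[CH3:7][Br:9]>>c1ccccc1-c1c(/C=C/C(OC)=O)c[c:3](nn1)[O:1][CH3:7].[Br-:9]` as a direct attack of O1 on C7 opposite Br9, with bromide leaving. In kind, the step is an SN2 attack on an alkyl halide by an aryloxide. The anion bears its formal charge on O1, which is bonded to C3 of a six-membered ring with two adjacent nitrogens. That ring also carries a phenyl group and a side chain with an ester group. In the bromomethane, C7 carries three hydrogens and Br9. As drawn, O1-C7 forms and C7-Br9 breaks.

The forecaster judged this anion a poor oxygen nucleophile. It reasoned that the charge on O1 would spread through C3 into the ring and that the two ring nitrogens would pull strongly on it. The forecaster expected the ester group to withdraw charge inductively. The phenyl group should add some polarizability. The anion should therefore be less reactive than a simple phenoxide. The forecaster expected the electronic energy of the transition state to lie above the isolated molecules. It reasoned that bringing two molecules together would add a cost in free energy and that the tight, collinear arrangement would lose much of its entropy. These costs should together set the free energy barrier. The forecaster expected C7-Br9 to be clearly stretched at the saddle point. It expected O1-C7 to be longer than for a stronger oxygen nucleophile because a weak donor would need close approach, but this reasoning is backwards, since a closer approach means a shorter distance at the saddle. That forming bond should remain well short of its final length.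

Both energies and geometries rest on a neural network potential named OrbMol v2. Gas-phase free energy (Grimme's treatment of low modes, 1 atm and 298 K) is meant, counted from the isolated molecules, if nothing else is said. This step has a barrier of 15.0 kcal/mol. The blind guess of 13.0 kcal/mol for the barrier turned out 2.0 kcal/mol too low. The overall balance is a -4.1 kcal/mol reaction energy, between the separated, relaxed molecules of the two sides. One initial conformer stands behind the barrier.

The geometry around C7 shows an angle O1-C7-Br9 of 175° in the transition structure. GFN2-xTB gave the Wiberg bond orders and the charges. The substrate has given up charge at the saddle point, and the bromomethane has taken up charge at the saddle point. For the bonds at O1 and C7, the computation returns a bond order of 0.32 for O1-C7 in the transition state, a bond order of 0.57 for C7-Br9 and a bond order of 1.40 for C3-O1.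

On the bromine side, the optimised structures have C7-Br9 at 1.97 Å at the path's reactant end and C7-Br9 measuring 2.40 Å at the saddle. The guess of 2.32 Å for C7-Br9 came out 0.08 Å too short. The oxygen side shows an O1-C7 length of 1.45 Å at the path's product end and O1-C7 measuring 2.01 Å at the saddle. The guess of 2.02 Å for O1-C7 turned out 0.01 Å too long. The potential approximates ωB97M-V/def2-TZVPD.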